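`CC(=O)[C:7](C)=[N+:8]=[N-:3].C[C:9]#[C:1]c1ccco1`

Let us begin at the board with the molecule on the left. C7 carries a methyl group and an acetyl group and is bound to N8, and N3 stands at the end of the chain. N8 has a formal plus charge and N3 a formal minus charge. On the other molecule, C9 carries a methyl group and C1 carries a furan ring, and a triple bond joins these two carbons. We write the whole step down as drawn: `CC(=O)[C:7](C)=[N+:8]=[N-:3].C[C:9]#[C:1]c1ccco1>>CC(=O)[C@:7]1(C)[N:8]=[N:3][C:9](C)=[C:1]1c1ccco1`.

The step drawn here, read from left to right, is a 1,3-dipolar cycloaddition of a diazo compound to an alkyne.

Now we read the labels across the arrow. Two bonds form, C7-C1 and N3-C9. The product holds a five-membered ring. In that ring C7 keeps its methyl group and its acetyl group and now has four neighbours, counting N8 and C1. C7-N8 is drawn double on the left and single on the right. C1-C9 is drawn triple on the left and double on the right, with the methyl group still on C9 and the furan ring still on C1. N8 and N3 carry no formal charge in the product, and a double bond joins them there. The furan ring and the acetyl group are drawn alike on both sides.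

Let us fix our terms here: unless something else is named, barriers are counted from the complex of the two partners and given in electronic energy, in the gas phase, at B3LYP-D3(BJ)/def2-SVP. Likewise, by bond order is meant the Wiberg bond order in the IAO basis, by charge the IAO charge.

We keep our eyes on C7-C1 and N3-C9 along the path. In the calculation, 24% into the stretch of the path in which the bonds change, the electronic energy at B3LYP-D3(BJ)/def2-SVP in the gas phase stands at 23.0 kcal/mol above the complex of the two partners; C7-C1 is 2.43 Å long (bond order 0.17), N3-C9 is 2.24 Å long (0.22).

Where on the path does the transition state lie? 34% of the stretch of the path in which the bonds change lies before the transition state.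

How high does the path climb at that point? The calculation puts the transition state at a barrier of 24.2 kcal/mol at B3LYP-D3(BJ)/def2-SVP in the gas phase, in electronic energy, above the complex of the two partners, with a barrier of 25.3 kcal/mol at ωB97M-V/def2-TZVP//B3LYP-D3(BJ)/def2-SVP in the gas phase, in electronic energy, above the complex of the two partners standing beside it.

How far have the two forming bonds come at the transition state? The two forming bonds have made 28% of their change in bond order at the transition state, on average: by that measure (under 40% early, over 60% late) it is early; where it lies on the way, in per cent of the stretch, is another measure.

Along the path the bonds change in one stage.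

We look once more at C7-C1 and N3-C9. On the computed path, 96% into the stretch of the path in which the bonds change, the electronic energy at B3LYP-D3(BJ)/def2-SVP in the gas phase stands at 23.3 kcal/mol below the complex of the two partners; C7-C1 is 1.60 Å long (bond order 0.93), N3-C9 is 1.48 Å long (1.04).

From the point at 96% of that stretch the energy has 15.7 kcal/mol yet to fall to the minimum at the product end of the path.

The computed step as a whole carries a -39.0 kcal/mol reaction energy at B3LYP-D3(BJ)/def2-SVP in the gas phase, in electronic energy, between the minima at the two ends of the path.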